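`C=C/[CH:3]=[N+:4](/C)[CH2-:7].FC(F)(F)[CH:2]=[CH2:9]`

Let us put the two pairs on the board. Both start from the same molecule, `C=C/[CH:3]=[N+:4](\[CH2-:7])C`, where C3 carries a vinyl group, N4 carries a methyl group and C7 is a methylene end. As drawn, N4 bears the positive formal charge and C7 the negative one. Across from it stands a monosubstituted alkene, with the varied group on C2 and a methylene end at C9. In one pair that alkene is `[CH2:9]=[CH:2]C(F)(F)F`, with the trifluoromethyl group on C2; in the other it is `[CH2:9]=[CH:2][Se]C`, with the methylseleno group on C2. Nothing else differs. The new bonds are C3-C2 and C7-C9, and drawing them closes a ring of five atoms: C3, N4, C7, C9 and C2. So the one change we made stands on an atom that gains a bond.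

What would somebody say with only these drawings in hand? The forecaster reasoned that the ylide has a high-lying filled orbital and would react fastest with an alkene whose empty orbital is pulled low. The forecaster expected the trifluoromethyl group to pull that orbital down by inductive withdrawal. The forecaster reasoned that the lone pairs of the methylseleno group would push the same orbital up, and it expected this to weaken the interaction that drives the addition. The forecaster concluded that the trifluoromethyl member would have the lower barrier, and it guessed a size for the gap.

What follows is electronic energy at ωB97M-V/def2-TZVP on geometries from B3LYP-D3(BJ)/def2-SVP in the gas phase wherever nothing else is named, with each barrier counted from the separated molecules. The blind forecast that the trifluoromethyl member would have the lower barrier holds: the barrier in electronic energy above the separated molecules at ωB97M-V/def2-TZVP//B3LYP-D3(BJ)/def2-SVP in the gas phase for the trifluoromethyl member, -4.1 kcal/mol, is lower than that for the methylseleno member, -0.8 kcal/mol. On the size of that gap, the blind forecast of 2.5 kcal/mol for the gap by which the trifluoromethyl member would lie below the other, both barriers taken in electronic energy above the separated molecules at ωB97M-V/def2-TZVP//B3LYP-D3(BJ)/def2-SVP in the gas phase, came out 0.8 kcal/mol too small, which counts as a hit. Going from the trifluoromethyl group to the methylseleno group on C2, the barrier in electronic energy above the separated molecules at ωB97M-V/def2-TZVP//B3LYP-D3(BJ)/def2-SVP in the gas phase of the methylseleno member lies 3.3 kcal/mol above that of the trifluoromethyl member.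

Now we take the endo transition state of each member. By bond order is meant the Wiberg bond order in the IAO basis, by charge the IAO charge, at B3LYP-D3(BJ)/def2-SVP. The varied group stands on C2. The next thing to ask about is the charge on that atom. The calculation finds that the charge on C2 at the transition state of the trifluoromethyl member, -0.25 e, is more positive than that at the transition state of the methylseleno member, -0.32 e. We then move out to C3, C7 and C9, and to the forming bonds C3-C2 and C7-C9. The two members are about the same in the mean share of their change in bond order that the two forming bonds have made, the charge on C3, the charge on C7, the charge on C9 and the synchronicity, all at the transition state. In the calculation, the transition state is early in both members.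

Where does the step end? We close both rings, to `C=C[C@H]1[C@H](C(F)(F)F)CCN1C` and `C=C[C@@H]1[C@@H]([Se]C)CCN1C`. At the end of the step, the reaction energy in electronic energy between the separate, relaxed molecules of the two sides at ωB97M-V/def2-TZVP//B3LYP-D3(BJ)/def2-SVP in the gas phase for the methylseleno member, -68.5 kcal/mol, is higher than that for the trifluoromethyl member, -72.5 kcal/mol.

One more line for the board takes us back to the barriers, on the level used for the geometries. Here the barrier in electronic energy above the separated molecules at B3LYP-D3(BJ)/def2-SVP in the gas phase for the trifluoromethyl member, -7.9 kcal/mol, is lower than that for the methylseleno member, -3.6 kcal/mol.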